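How high is the barrier of this one step, and how far does that number differ from level to level when the structures stay the same?

The ring in which the bonds change, in `C[N:6]=[N+:3]=[N-:2].COC(OC)/[CH:7]=[CH:9]/C>>COC(OC)[C@H:7]1[N:2]=[N:3][N:6](C)[C@@H:9]1C`, has five reacting atoms at the saddle point: N2, N3 and N6 of the azide, C7 and C9 of the alkene. N6 carries a methyl group, C9 a methyl group, and C7 the carbon with the two methoxy groups. N6-C9 and N2-C7 are the two new bonds. C9-C7 drops to a single bond, and N6-N3 drops to a single bond. C7 is joined to N2 and C9 to N6, so a ring closes in the product.

As drawn, from left to right, this step is a 1,3-dipolar cycloaddition of an azide to an alkene.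

The saddle point and the minima on both sides were optimised at B3LYP-D3(BJ)/def2-SVP, and every other level is a single point on those structures. What is the height of the barrier at the level of the optimisation, what does the step release or cost, and what do the other levels give?

Energies are given in electronic energy at B3LYP-D3(BJ)/def2-SVP in the gas phase and a barrier is counted from the separated molecules, unless something else is named. The calculation gives a barrier of 13.3 kcal/mol in electronic energy above the separated molecules at B3LYP-D3(BJ)/def2-SVP in the gas phase. For the whole step it has a -33.6 kcal/mol reaction energy in electronic energy between the separate, relaxed molecules of the two sides at B3LYP-D3(BJ)/def2-SVP in the gas phase.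

The first single point changes the basis set alone, to B3LYP-D3(BJ)/6-31G(d). This single point yields a barrier of 12.5 kcal/mol in electronic energy above the separated molecules at B3LYP-D3(BJ)/6-31G(d)//B3LYP-D3(BJ)/def2-SVP in the gas phase. The whole step comes to a -33.9 kcal/mol reaction energy in electronic energy between the separate, relaxed molecules of the two sides at B3LYP-D3(BJ)/6-31G(d)//B3LYP-D3(BJ)/def2-SVP in the gas phase. From B3LYP-D3(BJ)/def2-SVP to B3LYP-D3(BJ)/6-31G(d)//B3LYP-D3(BJ)/def2-SVP the barrier, counted from the separated molecules, moves by 0.8 kcal/mol: the two values count as about the same; both barriers are in electronic energy in the gas phase.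

The next level keeps that basis set and has no dispersion term. Computed so, the step has a barrier of 20.2 kcal/mol in electronic energy above the separated molecules at B3LYP/6-31G(d)//B3LYP-D3(BJ)/def2-SVP in the gas phase. Its two sides are separated by a -26.6 kcal/mol reaction energy in electronic energy between the separate, relaxed molecules of the two sides at B3LYP/6-31G(d)//B3LYP-D3(BJ)/def2-SVP in the gas phase. From B3LYP-D3(BJ)/def2-SVP to B3LYP/6-31G(d)//B3LYP-D3(BJ)/def2-SVP the barrier, counted from the separated molecules, rises by 6.9 kcal/mol; both barriers are in electronic energy in the gas phase.

What does another functional give on the same basis set? The answer for the saddle point is a barrier of 16.6 kcal/mol in electronic energy above the separated molecules at M06-2X/6-31G(d)//B3LYP-D3(BJ)/def2-SVP in the gas phase. For the step as a whole there is a -39.8 kcal/mol reaction energy in electronic energy between the separate, relaxed molecules of the two sides at M06-2X/6-31G(d)//B3LYP-D3(BJ)/def2-SVP in the gas phase. From B3LYP-D3(BJ)/def2-SVP to M06-2X/6-31G(d)//B3LYP-D3(BJ)/def2-SVP the barrier, counted from the separated molecules, rises by 3.3 kcal/mol; both barriers are in electronic energy in the gas phase.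

The remaining single point differs from the level of the optimisation in both functional and basis set. It delivers a barrier of 19.7 kcal/mol in electronic energy above the separated molecules at ωB97M-V/def2-TZVP//B3LYP-D3(BJ)/def2-SVP in the gas phase. Across the step it delivers a -35.1 kcal/mol reaction energy in electronic energy between the separate, relaxed molecules of the two sides at ωB97M-V/def2-TZVP//B3LYP-D3(BJ)/def2-SVP in the gas phase. From B3LYP-D3(BJ)/def2-SVP to ωB97M-V/def2-TZVP//B3LYP-D3(BJ)/def2-SVP the barrier, counted from the separated molecules, rises by 6.4 kcal/mol; both barriers are in electronic energy in the gas phase.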